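The forecaster thought of two linear molecules that should close into a ring. I start with the same picture. Partner A is `C[N-:9][N+:1]#[C:2]C(F)(F)F`, which bears N1, C2 and N9, and partner B is `[CH:3]#[CH:4]`, which bears C3 and C4. I read the atoms off the drawing. N9 carries a methyl group and a formal negative charge. N1 sits in the middle with a formal positive charge. C2 carries the trifluoromethyl group. C3 and C4 each carry a hydrogen. The product `C[n:9]1[cH:4][cH:3][c:2](C(F)(F)F)[n:1]1` is a ring of five atoms. Two bonds must form: C2-C3 forms, and N9-C4 forms.

Now the forecaster's reasoning, step by step. The forecaster pictured both new bonds closing in a single step. It reasoned that the barrier would be set by the cost of bending both linear partners toward the ring shape. The forecaster thought the trifluoromethyl group would pull electron density from C2. That should make the carbon end of partner A more electrophilic. The forecaster argued that the main orbital interaction would run from the filled orbital of partner B into the empty orbital of partner A. It reasoned that this would ease the reaction somewhat. It judged partner B to be a poor reaction partner all the same, so it expected a barrier of middling height above the complex.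

On the geometry, the forecaster expected the two forming bonds to differ. The carbon end at C2 should bond more readily, so C2-C3 was expected to be the shorter contact at the transition state. The forecaster thought N9-C4 would be longer, and it assumed that the methyl group on N9 would hold that end back a little. The forecaster reasoned that both contacts would still be long against their final values. It expected a strongly exothermic reaction as well, so it concluded that the transition state should be early.

I turn to the calculation. Geometry comes before energy. The reacting atoms form a ring of five atoms at the saddle point, and the vibration along the path shows a single imaginary frequency of 318i cm-1. I take the carbon-carbon contact. The optimised structure has C2-C3 measuring 2.30 Å at the transition state. For this distance, the forecast of 2.20 Å for C2-C3 came out 0.10 Å too short, which counts as a hit. I move to the nitrogen end. There I find N9-C4 measuring 2.53 Å. The forecast of 2.40 Å for N9-C4 came out 0.13 Å too short, which counts as a hit. For scale I note the end of the path, with C2-C3 measuring 1.41 Å at the product end of the path and N9-C4 measuring 1.36 Å.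

Next question: what does bending cost? I need a convention for energies, and it is this: unless something else is named, an energy here is an electronic energy at M06-2X/def2-TZVP on geometries from B3LYP-D3(BJ)/def2-SVP in the gas phase, and a barrier is counted from the complex of the two partners. The bending question comes with its own bookkeeping. The 9.5 kcal/mol of electronic energy to distort partner A, the 3.0 kcal/mol of electronic energy to distort partner B and the electronic interaction energy of -9.3 kcal/mol between them add up to the barrier of 3.2 kcal/mol in electronic energy above the separated molecules at B3LYP-D3(BJ)/def2-SVP in the gas phase. I commit to that and go on to the orbitals. The gap from the HOMO of partner A to the LUMO of partner B at B3LYP-D3(BJ)/def2-SVP, 8.0 eV, is larger than the gap from the HOMO of partner B to the LUMO of partner A at B3LYP-D3(BJ)/def2-SVP, 6.5 eV.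

Now the height of the climb from the complex. The computed path has a barrier of 11.8 kcal/mol in electronic energy above the complex of the two partners at M06-2X/def2-TZVP//B3LYP-D3(BJ)/def2-SVP in the gas phase. On that height, the blind forecast of 12.0 kcal/mol for the barrier in electronic energy above the complex of the two partners at M06-2X/def2-TZVP//B3LYP-D3(BJ)/def2-SVP in the gas phase came out 0.2 kcal/mol too high, which counts as a hit. Beyond the saddle point, the calculation finds a -114.7 kcal/mol reaction energy in electronic energy between the minima at the two ends of the path at M06-2X/def2-TZVP//B3LYP-D3(BJ)/def2-SVP in the gas phase.

How far have the bonds come at the saddle point? I fix the terms: by bond order is meant the Wiberg bond order in the IAO basis, by charge the IAO charge, at B3LYP-D3(BJ)/def2-SVP. I look at C2-C3 with a bond order of 0.22 at the transition state and N9-C4 with a bond order of 0.17. In terms of progress, on average the two forming bonds stand at 15% of their change in bond order. As to where the saddle point lies on the path, the blind forecast that the transition state would be early holds: the transition state is early.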